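`C/[CH:7]=[CH:5]/[CH2:4][O:6]/[CH:8]=[CH:9]/C(F)(F)F`

Two bonds carry this step: C9-C7 forms and O6-C4 breaks. The reactant is `C/[CH:7]=[CH:5]/[CH2:4][O:6]/[CH:8]=[CH:9]/C(F)(F)F`, an allyl vinyl ether in which O6 links the methylene carbon C4 to the vinyl carbon C8. The trifluoromethyl group stands on C9 and a methyl group on C7.

What happens to the bonds in between? As drawn, C8-O6 rises to a double bond, and so does C4-C5. C9-C8 drops to a single bond, and so does C5-C7. The product is the aldehyde `C[C@H:7]([CH:5]=[CH2:4])[C@@H:9](C(F)(F)F)[CH:8]=[O:6]`, where C7 and C9 are both stereocentres and C4 is a terminal methylene end.

What shape do the reacting atoms take at the saddle point? C4, C5, C7, C9, C8 and O6 form a ring of six atoms there, and the optimised saddle point has it as a boat. This geometry, like those of the minima on both sides, was found at B3LYP-D3(BJ)/def2-SVP in the gas phase.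

How high is the barrier, and how is it counted? The convention comes before any value: barriers are counted from the reactant at its lowest located minimum; unless something else is named they are given in electronic energy, in the gas phase, at B3LYP-D3(BJ)/def2-SVP.

At the geometry's own level the calculation finds a 29.9 kcal/mol barrier in electronic energy above the reactant at its lowest located minimum at B3LYP-D3(BJ)/def2-SVP in the gas phase. Across the whole step it returns a -10.9 kcal/mol reaction energy in electronic energy between the separate, relaxed molecules of the two sides at B3LYP-D3(BJ)/def2-SVP in the gas phase.

What does a single point with the other basis set give on these geometries? The result is a 28.8 kcal/mol barrier in electronic energy above the reactant at its lowest located minimum at B3LYP-D3(BJ)/6-31G(d)//B3LYP-D3(BJ)/def2-SVP in the gas phase. As for the shift, set against B3LYP-D3(BJ)/def2-SVP, B3LYP-D3(BJ)/6-31G(d)//B3LYP-D3(BJ)/def2-SVP lowers the barrier, counted from the reactant at its lowest located minimum, by 1.1 kcal/mol, both in electronic energy in the gas phase. For the step as a whole this single point yields a -11.2 kcal/mol reaction energy in electronic energy between the separate, relaxed molecules of the two sides at B3LYP-D3(BJ)/6-31G(d)//B3LYP-D3(BJ)/def2-SVP in the gas phase.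

What does the third level say of the same structures? Its reaction energy is a -10.7 kcal/mol reaction energy in electronic energy between the separate, relaxed molecules of the two sides at M06-2X/6-311+G(d,p)//B3LYP-D3(BJ)/def2-SVP in the gas phase. For the saddle point it delivers a 37.2 kcal/mol barrier in electronic energy above the reactant at its lowest located minimum at M06-2X/6-311+G(d,p)//B3LYP-D3(BJ)/def2-SVP in the gas phase. Set against B3LYP-D3(BJ)/def2-SVP, M06-2X/6-311+G(d,p)//B3LYP-D3(BJ)/def2-SVP raises the barrier, counted from the reactant at its lowest located minimum, by 7.3 kcal/mol, both in electronic energy in the gas phase.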